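`C[C:9]([O:2][C@@H:4](C(F)F)[CH:3]=[CH2:7])=[NH:6]`

Let us put six atoms on the board: N6, C9, O2, C4, C3 and C7. These are the ring that the reacting atoms form at the saddle point, and at the saddle point that ring is a chair. Here is the step as drawn, with those labels in place: `C[C:9]([O:2][C@@H:4](C(F)F)[CH:3]=[CH2:7])=[NH:6]>>C[C:9](=[O:2])[NH:6][CH2:7]/[CH:3]=[CH:4]/C(F)F`.

We walk along the atoms of the reactant. N6 is doubly bonded to C9, C9 is joined to O2, O2 to C4, C4 to C3, and C3 is doubly bonded to C7. In the product, N6-C7 is a new bond and O2-C4 is lost. C9-O2 rises to a double bond, and C4-C3 rises to a double bond. N6-C9 drops to a single bond, and C3-C7 drops to a single bond. The methyl group stays on C9 and the difluoromethyl group stays on C4. The step drawn here, read from left to right, is a [3,3]-sigmatropic rearrangement of an allylic imidate to an amide (the Overman type).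

We have one set of structures to work with. The saddle point and the minima on both sides were optimised at B3LYP-D3(BJ)/def2-SVP, in gas phase. The levels B3LYP-D3(BJ)/6-31G(d), PBE0-D3(BJ)/def2-SVP and M06-2X/6-311+G(d,p) are single points on those structures. How high is the saddle point above the reactant minimum? What does each change of level do to that number? And what becomes of the energy between the two minima?

Here the level is B3LYP-D3(BJ)/def2-SVP in the gas phase, energies are told in electronic energy and a barrier is measured from the minimum at the reactant end of the path, save where something else is named.

We begin with the level whose name differs from the geometry's own in the basis set alone. With B3LYP-D3(BJ)/def2-SVP as the reference, B3LYP-D3(BJ)/6-31G(d)//B3LYP-D3(BJ)/def2-SVP moves the barrier, counted from the minimum at the reactant end of the path, by no more than 1.0 kcal/mol, in electronic energy in the gas phase: the two values count as about the same. Now we keep the basis set of the geometry's level and change the name in front of it. With B3LYP-D3(BJ)/def2-SVP as the reference, PBE0-D3(BJ)/def2-SVP//B3LYP-D3(BJ)/def2-SVP gives a barrier, counted from the minimum at the reactant end of the path, that is 2.6 kcal/mol higher, in electronic energy in the gas phase. The third level differs in both parts of its name. With B3LYP-D3(BJ)/def2-SVP as the reference, M06-2X/6-311+G(d,p)//B3LYP-D3(BJ)/def2-SVP gives a barrier, counted from the minimum at the reactant end of the path, that is 6.2 kcal/mol higher, in electronic energy in the gas phase.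

Now the barriers themselves, in the same order, starting from the geometry's own level. The calculation puts the saddle point at a barrier of 36.8 kcal/mol above the minimum at the reactant end of the path, in electronic energy at B3LYP-D3(BJ)/def2-SVP in the gas phase. With the basis set changed, we write down a barrier of 35.8 kcal/mol above the minimum at the reactant end of the path, in electronic energy at B3LYP-D3(BJ)/6-31G(d)//B3LYP-D3(BJ)/def2-SVP in the gas phase. Beside it goes a barrier of 39.4 kcal/mol above the minimum at the reactant end of the path, in electronic energy at PBE0-D3(BJ)/def2-SVP//B3LYP-D3(BJ)/def2-SVP in the gas phase. The third single point gives a barrier of 43.0 kcal/mol above the minimum at the reactant end of the path, in electronic energy at M06-2X/6-311+G(d,p)//B3LYP-D3(BJ)/def2-SVP in the gas phase.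

That leaves the two ends of the path, taken in the same order. For the geometry's own level we note a reaction energy that comes to -19.5 kcal/mol between the minima at the two ends of the path, in electronic energy at B3LYP-D3(BJ)/def2-SVP in the gas phase. The changed basis set brings a reaction energy that comes to -17.9 kcal/mol between the minima at the two ends of the path, in electronic energy at B3LYP-D3(BJ)/6-31G(d)//B3LYP-D3(BJ)/def2-SVP in the gas phase. Next on the board is a reaction energy that comes to -21.2 kcal/mol between the minima at the two ends of the path, in electronic energy at PBE0-D3(BJ)/def2-SVP//B3LYP-D3(BJ)/def2-SVP in the gas phase. The third single point has a reaction energy that comes to -16.8 kcal/mol between the minima at the two ends of the path, in electronic energy at M06-2X/6-311+G(d,p)//B3LYP-D3(BJ)/def2-SVP in the gas phase.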